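The reactant `O=C1CC=C(c2ccccc2Cl)C1` is a five-membered carbocycle. Its ring holds a ketone carbon, two methylene groups and one carbon-carbon double bond. With labels it reads `Clc1ccccc1[C:7]1=[CH:4][CH2:2][C:3](=[O:9])[CH2:1]1`. The carbonyl carbon C3 bears O9 and is joined to both methylene carbons, C1 and C2. C2 is bonded to the alkene carbon C4, which carries one hydrogen. C1 is bonded to the other alkene carbon, C7, and C7 carries the chlorophenyl group, whose chlorine sits next to the point of attachment. The products are carbon monoxide, `[C-:3]#[O+:9]`, and the open-chain diene `[CH2:2]=[CH:4][C:7](=[CH2:1])c1ccccc1Cl`. C3 and O9 leave as one small molecule, so the ring must open on both sides of the carbonyl carbon. C2-C3 breaks and C1-C3 breaks. Among the four carbons that remain, C2-C4 rises to a double bond and C7-C1 rises to a double bond, while C4-C7 drops to a single bond. C3-O9, drawn double in the ketone, is drawn triple in the free molecule. The aryl group keeps its place on C7 throughout.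

One saddle point separates the ketone from the two fragments. How high does it lie? From which minimum is the height counted? What do other levels give on the same geometries, and what does a surrounding medium do?

A convention comes before any energy: unless something else is named, an energy here is an electronic energy at ωB97M-V/def2-TZVP on geometries from B3LYP-D3(BJ)/def2-SVP in the gas phase, and a barrier is counted from the reactant at its lowest located minimum. Under it the calculation gives a barrier in electronic energy above the reactant at its lowest located minimum at ωB97M-V/def2-TZVP//B3LYP-D3(BJ)/def2-SVP in the gas phase that comes to 55.9 kcal/mol.

The starting point of the count is the next matter. The path that leads back from the saddle point ends in a minimum of its own, and from there the same saddle point has a barrier in electronic energy above the minimum at the reactant end of the path at ωB97M-V/def2-TZVP//B3LYP-D3(BJ)/def2-SVP in the gas phase that comes to 54.7 kcal/mol.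

The level of theory is varied next, with every geometry kept as optimised. Side by side, on the geometries optimised at B3LYP-D3(BJ)/def2-SVP, the saddle point's and those of the minima on both sides, the barrier in electronic energy above the reactant at its lowest located minimum in the gas phase comes to 53.8 kcal/mol at B3LYP-D3(BJ)/def2-SVP, 54.9 kcal/mol at M06-2X/6-31G(d), 53.3 kcal/mol at M06-2X/def2-TZVP, 60.9 kcal/mol at PBE0-D3(BJ)/def2-SVP and 55.9 kcal/mol at ωB97M-V/def2-TZVP. Two of these values also come as shifts. For one of them, in electronic energy in the gas phase, the change from B3LYP-D3(BJ)/def2-SVP to M06-2X/def2-TZVP//B3LYP-D3(BJ)/def2-SVP moves the barrier, counted from the reactant at its lowest located minimum, by 0.5 kcal/mol, which counts as about the same. For the other, in electronic energy in the gas phase, the change from B3LYP-D3(BJ)/def2-SVP to PBE0-D3(BJ)/def2-SVP//B3LYP-D3(BJ)/def2-SVP raises the barrier, counted from the reactant at its lowest located minimum, by 7.1 kcal/mol.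

The medium comes at the end, treated as a continuum around the unchanged structures. For toluene, going from the gas phase to the SMD (solvation model based on density) continuum model of toluene at B3LYP-D3(BJ)/def2-SVP, in electronic energy, raises the barrier, counted from the reactant at its lowest located minimum, by 3.0 kcal/mol. For acetonitrile in the same kind of model, going from the gas phase to the SMD (solvation model based on density) continuum model of acetonitrile at B3LYP-D3(BJ)/def2-SVP, in electronic energy, raises the barrier, counted from the reactant at its lowest located minimum, by 3.6 kcal/mol. With the other description of acetonitrile, going from the gas phase to a conductor-like polarizable continuum model of acetonitrile at B3LYP-D3(BJ)/def2-SVP, in electronic energy, raises the barrier, counted from the reactant at its lowest located minimum, by 1.8 kcal/mol.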